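The bonds to be made and broken are read from the reaction as drawn, `C=C/[CH:7]=[N+:5](/C)[O-:9].c1coc([C:4]#[N:3])n1>>C=C[C@@H:7]1[N:5](C)[O:9][C:4](c2ncco2)=[N:3]1`. As drawn, from left to right, this step is a 1,3-dipolar cycloaddition of a nitrone to a nitrile. Two new bonds stand on the product side, C7-N3 and O9-C4, and no drawn bond is lost outright. C7-N5 drops to a single bond. N3-C4, a triple bond in the nitrile, is a double bond in the product. The nitrone is an open chain: C7 bears one hydrogen and a vinyl group, N5 bears a methyl group and the formal positive charge, and O9, bonded to N5 alone, bears the formal negative charge. The nitrile is a cyano group, made up of C4 and N3, on an oxazole ring, attached at the ring carbon that lies between the ring oxygen and the ring nitrogen. N3 is the terminal atom of that group and carries no substituent. The product is one neutral molecule with no formal charges, built around a five-membered ring of C7, N5, O9, C4 and N3. In that ring C7 is a stereocentre, with its configuration defined in the drawing. The comparison is of electronic energies in the gas phase; by reaction energy is meant the difference between the separate, relaxed molecules of the two sides; both levels are run on one set of geometries, from B3LYP-D3(BJ)/def2-SVP. This step's reaction energy reads -15.3 kcal/mol at B3LYP/def2-SVP and -21.0 kcal/mol at B3LYP-D3(BJ)/def2-SVP, a shift of -5.7 kcal/mol. For this class (67 counted steps), the shift has a median of -5.8 kcal/mol, eight of ten from -6.9 kcal/mol to -4.8 kcal/mol; this step, one of those counted, lies inside that span. As to a further step of the class, the estimate of the reaction energy at B3LYP-D3(BJ)/def2-SVP is the value at B3LYP/def2-SVP less 5.8 kcal/mol, usually to within 1.1 kcal/mol, as far as that span reaches from the median; such a margin covers the move from one level to the other and says nothing of the error left at the second. Applied to this step, the rule turns -15.3 kcal/mol into -21.1 kcal/mol (less 5.8 kcal/mol); the calculation at B3LYP-D3(BJ)/def2-SVP has -21.0 kcal/mol; the difference, 0.1 kcal/mol, is inside the margin.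

How often such an estimate holds was counted on some computed cases of the class; for further cases it may hold less often.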